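What happens, bond by bond, when this nitroalkane reacts as drawn in `C[C:2](CC#N)([CH3:4])[N+:5](=[O:9])[O-:7]>>C[C:2](CC#N)=[CH2:4].[N:5](=[O:9])[OH:7]`?

Start with the bonds that have to be made and broken. H4-O7 forms, H4-C4 breaks and C2-N5 breaks, and in the same step C4-C2 rises to a double bond.

Now read the left side atom by atom. C2 carries four groups: the nitro group through N5, the methyl carbon C4, a second methyl group, and a methylene that leads on to the cyano group. H4 is bonded to C4. N5 bears a formal positive charge, O7 a formal negative charge, and O9 is drawn double to N5. So H4 is the atom that changes partner, from C4 to O7. On the right stand `[CH2:4]=[C:2](C)CC#N`, with its double bond between C2 and C4, and `[O:9]=[N:5][OH:7]`, which holds N5, O7, O9 and H4, with the former H4 bonded to O7.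

As drawn, from left to right, this step is a five-centre loss of nitrous acid from a nitroalkane.

Unless something else is named, barriers are counted from the minimum at the reactant end of the path and given in electronic energy, in the gas phase, at B3LYP-D3(BJ)/def2-SVP. As for the bonds, charges are IAO charges and bond orders are Wiberg bond orders in the IAO basis.

Now follow the path from the reactant end, with your eye on H4, O7 and the C2-N5 bond. 2% into the stretch of the path in which the bonds change, the electronic energy at B3LYP-D3(BJ)/def2-SVP in the gas phase stands at 8.3 kcal/mol above the minimum at the reactant end of the path; H4-O7 is 2.08 Å long (bond order 0.02), H4-C4 is 1.10 Å long (0.92), C2-N5 is 1.68 Å long (0.74).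

The next thing to settle is the top of the climb. Where does the transition state lie? The transition state lies at 76% of the stretch of the path in which the bonds change. Is it early or late, judged by the bonds? Early or late is judged here by the bond orders: on average the three forming and breaking bonds have come 63% of their way at the transition state (early under 40%, late over 60%), which makes it late; the place on the way, in per cent of the stretch, is a second measure. How high is that climb? It comes out as a barrier of 44.0 kcal/mol at B3LYP-D3(BJ)/def2-SVP in the gas phase, in electronic energy, above the minimum at the reactant end of the path. Beside it stands a barrier of 46.9 kcal/mol at ωB97M-V/def2-TZVP//B3LYP-D3(BJ)/def2-SVP in the gas phase, in electronic energy, above the minimum at the reactant end of the path.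

Now the hydrogen. H4 has to leave C4 and bond to O7. Do H4-C4 and H4-O7 change together or one after the other? Along the path H4-C4 and H4-O7 change together. Where do these two bonds pass the midpoint of their change? H4-C4 has made half of its change by 74% of the stretch of the path in which the bonds change, and H4-O7 has made half of its change by 75% of that stretch. And C2-N5? C2-N5 has made half of its change by 60% of that stretch. Along the path the bonds change in one stage.

Back at the top of the climb, look again at H4, O7 and the C2-N5 bond. 76% into the stretch of the path in which the bonds change, the electronic energy at B3LYP-D3(BJ)/def2-SVP in the gas phase stands at 44.0 kcal/mol above the minimum at the reactant end of the path; H4-O7 is 1.25 Å long (bond order 0.43), H4-C4 is 1.39 Å long (0.41), C2-N5 is 2.24 Å long (0.21). At 76% of that stretch the path is not yet at its end: the energy there lies 23.5 kcal/mol above the minimum at the product end of the path. The calculation gives a reaction energy of 20.5 kcal/mol at B3LYP-D3(BJ)/def2-SVP in the gas phase, in electronic energy, between the minima at the two ends of the path.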